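`CC(=O)[N-:8][N+:2](C)=[CH2:3].C[C:7](C=O)=[CH2:4]`

Start with what you can read off the drawing. In the first molecule, N8 carries an acetyl group and a formal minus charge. Its neighbour N2 carries a methyl group and a formal plus charge, and N2 is double-bonded to the methylene carbon C3. In the second molecule, C7 carries a methyl group and a formyl group, and it is double-bonded to the methylene carbon C4. Here is the step as drawn: `CC(=O)[N-:8][N+:2](C)=[CH2:3].C[C:7](C=O)=[CH2:4]>>CC(=O)[N:8]1[N:2](C)[CH2:3][C@@:7](C)(C=O)[CH2:4]1`. As drawn, from left to right, this step is a 1,3-dipolar cycloaddition of an azomethine imine to an alkene.

Which bonds change? C3-C7 forms and N8-C4 forms. C3-N2 drops to a single bond, and so does C7-C4. The product `CC(=O)[N:8]1[CH2:4][C@:7](C)(C=O)[CH2:3][N:2]1C` holds a five-membered ring. The transition state at hand has the exo shape, and it is s-trans at the carbonyl group on C7.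

How high should the climb be? The forecaster reasoned that the formyl group on C7 would lower the acceptor orbital of the alkene. It reasoned that the methyl group on C7 would hamper the approach at the new carbon-carbon bond. And the far end of the path? The forecaster argued that two pi bonds would give way to two sigma bonds. It expected the dipole to give up its charge separation. It also expected the quaternary centre and the lost conjugation of the aldehyde to take part of that energy back.

Now to the calculation. From here on, unless something else is named, barriers are counted from the separated molecules and given in electronic energy, in the gas phase, at ωB97M-V/def2-TZVP//B3LYP-D3(BJ)/def2-SVP. The calculation gives a barrier of 9.8 kcal/mol in electronic energy above the separated molecules at ωB97M-V/def2-TZVP//B3LYP-D3(BJ)/def2-SVP in the gas phase. The blind forecast of 14.0 kcal/mol for the barrier in electronic energy above the separated molecules at ωB97M-V/def2-TZVP//B3LYP-D3(BJ)/def2-SVP in the gas phase came out 4.2 kcal/mol too high.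

Where does that count begin? Two partners can first settle into a complex, and the minimum at the reactant end of the path is a starting point of its own. Start from there and you get a barrier of 10.9 kcal/mol in electronic energy above the complex of the two partners at ωB97M-V/def2-TZVP//B3LYP-D3(BJ)/def2-SVP in the gas phase. Counted from the complex of the two partners the barrier in electronic energy at B3LYP-D3(BJ)/def2-SVP in the gas phase is 3.2 kcal/mol higher than counted from the separated molecules. Keep basis-set superposition in mind: with a double-zeta basis, partners that sit close use each other's basis functions, so the complex and the saddle point both come out a few kcal/mol too low relative to the separated molecules.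

Now keep the geometries as they are and change the level of theory. With the saddle point and the minima on both sides kept as optimised at B3LYP-D3(BJ)/def2-SVP, the barrier in electronic energy above the separated molecules in the gas phase comes to 4.2 kcal/mol at B3LYP-D3(BJ)/def2-SVP, 8.2 kcal/mol at B3LYP-D3(BJ)/def2-TZVP, 2.8 kcal/mol at PBE0-D3(BJ)/def2-SVP, 6.2 kcal/mol at PBE0-D3(BJ)/def2-TZVP and 9.8 kcal/mol at ωB97M-V/def2-TZVP. Staying with one functional, from B3LYP-D3(BJ)/def2-SVP to B3LYP-D3(BJ)/def2-TZVP//B3LYP-D3(BJ)/def2-SVP the barrier, counted from the separated molecules, rises by 4.0 kcal/mol; both barriers are in electronic energy in the gas phase. With a change of functional alone, from B3LYP-D3(BJ)/def2-SVP to PBE0-D3(BJ)/def2-SVP//B3LYP-D3(BJ)/def2-SVP the barrier, counted from the separated molecules, falls by 1.4 kcal/mol; both barriers are in electronic energy in the gas phase. And with both changed, from B3LYP-D3(BJ)/def2-SVP to PBE0-D3(BJ)/def2-TZVP//B3LYP-D3(BJ)/def2-SVP the barrier, counted from the separated molecules, rises by 2.0 kcal/mol; both barriers are in electronic energy in the gas phase.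

Where does the step lead? The step has a reaction energy that comes to -44.1 kcal/mol in electronic energy between the separate, relaxed molecules of the two sides at ωB97M-V/def2-TZVP//B3LYP-D3(BJ)/def2-SVP in the gas phase. The blind forecast of -32.0 kcal/mol for the reaction energy in electronic energy between the separate, relaxed molecules of the two sides at ωB97M-V/def2-TZVP//B3LYP-D3(BJ)/def2-SVP in the gas phase came out 12.1 kcal/mol too high. The path shows a reaction energy that comes to -37.2 kcal/mol in electronic energy between the minima at the two ends of the path at ωB97M-V/def2-TZVP//B3LYP-D3(BJ)/def2-SVP in the gas phase. The path also shows a reaction energy that comes to -32.5 kcal/mol in electronic energy between the minima at the two ends of the path at B3LYP-D3(BJ)/def2-SVP in the gas phase.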